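The bonds to be made and broken can be read from the reaction `FC(F)[CH2:9][OH:4].C[N:5]=[CH2:6]>>FC(F)[CH:9]=[O:4].C[NH:5][CH3:6]`: H9-C6 and H4-N5 form, while H9-C9 and O4-H4 break. As drawn, from left to right, this step is an uncatalysed transfer of two hydrogens from an alcohol to an imine. The alcohol `[OH:4][CH2:9]C(F)F` carries its hydroxyl group, O4 with H4, on the methylene carbon C9, which also holds H9 and bears a difluoromethyl group. The imine `[CH2:6]=[N:5]C` has a methyl group on N5 and two hydrogens on the methylene end C6. C9-O4 rises to a double bond, and C6-N5 drops to a single bond. The products are the aldehyde `[O:4]=[CH:9]C(F)F`, whose carbonyl carbon C9 keeps one hydrogen, and the amine `C[NH:5][CH3:6]`, in which N5 now bears the former H4 and C6 has become a methyl group through the former H9.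

Both barriers are electronic energies in the gas phase, counted from the separated molecules, on geometries from B3LYP-D3(BJ)/def2-SVP. Between B3LYP-D3(BJ)/def2-SVP and ωB97M-V/def2-TZVP this step's barrier moves by +11.2 kcal/mol: from 17.2 kcal/mol to 28.4 kcal/mol. Computed alike, 188 steps of its class show a median move of +10.9 kcal/mol; eight of ten moves range from +10.1 kcal/mol to +11.8 kcal/mol: this step lies inside that span. Take what B3LYP-D3(BJ)/def2-SVP gives for the barrier of a next step computed alike, add the class's median, and the result estimates the ωB97M-V/def2-TZVP barrier within an allowance of 0.9 kcal/mol: in the class itself that held for eight of ten or more of the steps. If nothing is added, this step's barrier at B3LYP-D3(BJ)/def2-SVP is 11.2 kcal/mol off the one at ωB97M-V/def2-TZVP; after the median is added the sum, 28.1 kcal/mol, stands 0.3 kcal/mol away, within the allowance. This step is one of the 188 steps counted.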